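`CC(=O)[N-:9][N+:2](C)=[CH2:1].C[CH:7]=[CH2:4]`

One group separates these two reactions, and you can put your finger on it: the substituent on C7 is a methyl group in one and a cyano group in the other. The methyl member starts from `C=CC`, the cyano member from `C=CC#N`, and both meet the same partner, `C=[N+](C)[N-]C(C)=O`. Where does that group sit relative to the action? Write out the reaction and see for yourself: `CC(=O)[N-:9][N+:2](C)=[CH2:1].C[CH:7]=[CH2:4]>>CC(=O)[N:9]1[N:2](C)[CH2:1][CH2:4][C@H:7]1C`. Two bonds form, C1-C4 and N9-C7. C1-N2 drops to a single bond, and C4-C7 drops to a single bond. The products, `CC(=O)N1[C@H](C)CCN1C` and `CC(=O)N1[C@@H](C#N)CCN1C`, each hold a five-membered ring. The varied group therefore stands directly on an atom that gains a bond.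

That leaves you with three questions. What does this group do to the barrier? What charge do the reacting atoms carry at the transition state? How evenly do the two new bonds come in?

Start with the energy. Energies are given in electronic energy at ωB97M-V/def2-TZVP//B3LYP-D3(BJ)/def2-SVP in the gas phase, unless something else is named, and a barrier is counted from the separated molecules. The members are compared by their exo transition states, and the endo ones are left out. What happens to the barrier? Going from the methyl member to the cyano member lowers the barrier in electronic energy above the separated molecules at ωB97M-V/def2-TZVP//B3LYP-D3(BJ)/def2-SVP in the gas phase by 1.9 kcal/mol, from 11.2 kcal/mol to 9.3 kcal/mol.

Now look at each transition state in turn, and judge for yourself what you see. The charges are IAO charges and the bond orders are of Wiberg's kind, in the IAO basis, at B3LYP-D3(BJ)/def2-SVP. In the calculation, the transition state is early in both members. How far have the new bonds come by this point, and what charge sits on C1? The two members are about the same in the mean share of their change in bond order that the two forming bonds have made and the charge on C1, all at the transition state.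

The group stands on C7. The next bond to ask about is N9-C7. What charge sits at its two ends? In the optimised structures, the charge on C7 at the transition state of the cyano member, -0.16 e, is more negative than that at the transition state of the methyl member, -0.06 e, and the charge on N9 at the transition state of the methyl member, -0.34 e, is more negative than that at the transition state of the cyano member, -0.31 e.

Then take C1-C4, and look at its end on C4, the other carbon of the partner's double bond. What charge does C4 carry? The charge on C4 at the transition state of the methyl member, -0.33 e, is more negative than that at the transition state of the cyano member, -0.28 e.

Now the third question, on evenness. By the calculation, the synchronicity at the transition state of the cyano member, 0.72, is smaller than that at the transition state of the methyl member, 0.82.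

And where does each reaction end up, once the ring is closed? The computed energies of the two sides say that the reaction energy in electronic energy between the separate, relaxed molecules of the two sides at ωB97M-V/def2-TZVP//B3LYP-D3(BJ)/def2-SVP in the gas phase for the methyl member, -50.9 kcal/mol, is lower than that for the cyano member, -45.0 kcal/mol.

Turn back to the barrier for a moment. The barrier in electronic energy above the separated molecules at B3LYP-D3(BJ)/def2-SVP in the gas phase for the cyano member, 2.9 kcal/mol, is lower than that for the methyl member, 5.7 kcal/mol.

One last question for you: does the barrier go along with the charge on C4 in this pair?

In this pair the lower barrier in electronic energy above the separated molecules at ωB97M-V/def2-TZVP//B3LYP-D3(BJ)/def2-SVP in the gas phase goes with the less negative charge on C4 at the transition state.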